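Start with `CC(C)(C)[CH:8]=[C:4]=O`. C8 carries a tert-butyl group and a hydrogen and is double-bonded to C4, the central ketene carbon, which holds that molecule's oxygen. In `[O:3]=[C:9]=CF`, C9 is double-bonded to O3 and, on its other side, to a carbon carrying a fluorine and a hydrogen. The product `CC(C)(C)[C@@H:8]1[C:4](=O)[O:3]/[C:9]1=C\F` has a four-membered ring made of C8, C4, O3 and C9. The tert-butyl group stays on C8, C4 keeps its oxygen as a ring carbonyl, and C9 keeps an exocyclic double bond to the fluorine-bearing carbon.

Bond bookkeeping, from the drawings alone: two bonds form, C8-C9 and C4-O3. C8-C4 drops to a single bond, and C9-O3 drops to a single bond.

The step drawn here, read from left to right, is a [2+2] cycloaddition of two ketenes to a 4-alkylidene beta-lactone (the diketene type).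

The saddle point and the minima on both sides were optimised at B3LYP-D3(BJ)/def2-SVP, and every other level here is a single point on those geometries. Open questions for my notes: what does a change of level do to the barrier of this step? How high is the barrier at each level? And what are the reaction energies?

The level is B3LYP-D3(BJ)/def2-SVP in the gas phase and the energies are given in electronic energy, unless something else is named; a barrier is counted from the separated molecules.

Shifts now, one level at a time. In electronic energy in the gas phase, the change from B3LYP-D3(BJ)/def2-SVP to B3LYP/6-31G(d)//B3LYP-D3(BJ)/def2-SVP raises the barrier, counted from the separated molecules, by 4.8 kcal/mol. For the other single-point level, in electronic energy in the gas phase, the change from B3LYP-D3(BJ)/def2-SVP to ωB97X-D/def2-SVP//B3LYP-D3(BJ)/def2-SVP raises the barrier, counted from the separated molecules, by 1.3 kcal/mol.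

Now the barriers themselves, in the same order of levels, with the geometry's own level at the end. For the step as drawn, the first single point gives a 13.4 kcal/mol barrier in electronic energy above the separated molecules at B3LYP/6-31G(d)//B3LYP-D3(BJ)/def2-SVP in the gas phase. The second single point yields a 10.0 kcal/mol barrier in electronic energy above the separated molecules at ωB97X-D/def2-SVP//B3LYP-D3(BJ)/def2-SVP in the gas phase. The level of the optimisation itself has an 8.6 kcal/mol barrier in electronic energy above the separated molecules at B3LYP-D3(BJ)/def2-SVP in the gas phase.

Now the reaction energies, for the two ketenes on the left and the ring product on the right, in the same order. The first single point gives a -38.9 kcal/mol reaction energy in electronic energy between the separate, relaxed molecules of the two sides at B3LYP/6-31G(d)//B3LYP-D3(BJ)/def2-SVP in the gas phase. The second single point yields a -48.3 kcal/mol reaction energy in electronic energy between the separate, relaxed molecules of the two sides at ωB97X-D/def2-SVP//B3LYP-D3(BJ)/def2-SVP in the gas phase. The level of the optimisation itself has a -42.6 kcal/mol reaction energy in electronic energy between the separate, relaxed molecules of the two sides at B3LYP-D3(BJ)/def2-SVP in the gas phase.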